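Can you take me through this reaction from the structures onward, bond by bond?

Gladly, and we begin at the reactant end, with the molecules as drawn: `C[S:1]C.N#Cc1ccc([C:2](=[O:4])[O:6][OH:7])cc1>>C[S:1](C)=[O:7].N#Cc1ccc([C:2]([OH:4])=[O:6])cc1`. As drawn, from left to right, this step is an oxidation of a sulfide or thiophene at sulfur by a peracid.

The sulfide `C[S:1]C` carries two methyl groups on its sulfur atom, S1. The peracid `N#Cc1ccc([C:2](=[O:4])[O:6][OH:7])cc1` is a benzene ring with a cyano group on one side and, at the ring position opposite, the carbon C2. C2 carries O4 by a double bond and O6 by a single bond, O6 is joined to O7, and O7 carries the hydrogen H7.

Now read the right side of the arrow. There S1 carries O7, and the former H7 stands on O4. In drawn terms, S1-O7 forms and O7-O6 breaks, H7-O4 forms and O7-H7 breaks. C2-O4 drops to a single bond and O6-C2 rises to a double bond. Two bonds form and two break, and the path from one side to the other is still to be traced.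

Two conventions come next. Here, unless something else is named, an energy here is an electronic energy at B3LYP-D3(BJ)/def2-SVP in the gas phase, and a barrier is counted from the complex of the two partners. Likewise, by bond order is meant the Wiberg bond order in the IAO basis, by charge the IAO charge.

In the calculation, S1, O7, O6, H7 and O4 are the atoms to watch: at 4% of the stretch of the path in which the bonds change the electronic energy at B3LYP-D3(BJ)/def2-SVP in the gas phase is 6.7 kcal/mol above the complex of the two partners, with S1-O7 at 2.51 Å (bond order 0.11), H7-O4 at 1.80 Å (0.09), O7-H7 at 0.99 Å (0.76), O7-O6 at 1.51 Å (0.86).

Where does the transition state lie? The transition state lies at 34% of the stretch of the path in which the bonds change, and judged by how far the bond changes have come, the transition state is early.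

How high does it stand? The calculation finds a barrier in electronic energy above the complex of the two partners at B3LYP-D3(BJ)/def2-SVP in the gas phase that comes to 10.7 kcal/mol. Right beside it stands a barrier in electronic energy above the complex of the two partners at ωB97M-V/def2-TZVP//B3LYP-D3(BJ)/def2-SVP in the gas phase that comes to 17.3 kcal/mol.

Which bonds have come further at the transition state? At the transition state, O7-O6 is further along than O7-H7, and S1-O7 is further along than O7-H7 at the transition state.

The path has a single stage.

Turn once more to S1-O7 and O7-O6: at 49% of the stretch of the path in which the bonds change the electronic energy at B3LYP-D3(BJ)/def2-SVP in the gas phase is 9.6 kcal/mol above the complex of the two partners, with S1-O7 at 2.04 Å (bond order 0.58), H7-O4 at 1.69 Å (0.14), O7-H7 at 1.01 Å (0.72), O7-O6 at 1.93 Å (0.38). At 49% of that stretch the path is not yet at its end: the energy there lies 54.8 kcal/mol above the minimum at the product end of the path. For the step as a whole, the calculation arrives at a -45.2 kcal/mol reaction energy in electronic energy between the minima at the two ends of the path at B3LYP-D3(BJ)/def2-SVP in the gas phase.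

Do the bonds change together or one after the other? Along the path O7-H7 lags behind O7-O6, and along the path S1-O7 changes before O7-H7.

What of the two bonds at H7? Along the path H7-O4 and O7-H7 change together.

Where does each bond reach the middle of its change? O7-O6 reaches half of its change at 39% of the stretch of the path in which the bonds change, and S1-O7 reaches half of its change at 49% of that stretch. For the two bonds at H7, H7-O4 reaches half of its change at 90% of that stretch, and O7-H7 reaches half of its change at 91% of that stretch. A basis as small as def2-SVP describes oxidised sulfur poorly. This step's reaction energy is better taken from ωB97M-V/def2-TZVP, which on the same geometries gives -56.0 kcal/mol.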